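`N#C[C:2]#[N+:7][O-:5].N#C[C:6]1=[CH:4]CCC1`

Two bonds have to be made here: C2-C6 forms and O5-C4 forms. None breaks outright. The partners are `N#C[C:2]#[N+:7][O-:5]`, a chain in which C2 carries a cyano group and is joined through N7 to O5, and `N#C[C:6]1=[CH:4]CCC1`, a five-membered carbocycle whose ring double bond runs between C6 and C4. C6 bears a cyano group, C4 a hydrogen. The product is `N#C[C:2]1=[N:7][O:5][C@@H:4]2CCC[C@:6]12C#N`. Reading its structure, C2 is now attached to C6 and O5 to C4, so a new ring of five atoms has closed onto the carbocycle, and the two rings share the C6-C4 edge. In the drawings C2-N7 drops to a double bond. C6-C4 drops to a single bond. C6 ends up as a carbon with four carbon neighbours, one of them its cyano group.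

At the transition state the reacting atoms C2, N7, O5, C4 and C6 form a ring of five atoms. That leaves several things open for a chemist who wants to picture the event. Where on the way from partners to product does the top of the hill lie? How high is it? Do the bond changes come in one sweep, or is there a resting place between them? And how long are the two new contacts at the stations along the way?

Some bookkeeping comes in ahead of any values. On the energies: unless something else is named, an energy here is an electronic energy at B3LYP-D3(BJ)/def2-SVP in the gas phase, and a barrier is counted from the complex of the two partners. On the electronic quantities: the charges are IAO charges and the bond orders are of Wiberg's kind, in the IAO basis.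

Now walk the path from the reactant end, keeping an eye on the two gaps that must close, the carbon-carbon one and the oxygen-carbon one. At a station on the reactant side, 24% into the stretch of the path in which the bonds change, the electronic energy at B3LYP-D3(BJ)/def2-SVP in the gas phase stands at 15.1 kcal/mol above the complex of the two partners; C2-C6 is 2.33 Å long (bond order 0.19), O5-C4 is 2.32 Å long (0.18).

The next thing to ask is where the summit stands. In the calculation, the transition state lies at 31% of the stretch of the path in which the bonds change. Judged by how far the bond changes have come, the transition state is early. The height of that summit comes out as a 15.7 kcal/mol barrier in electronic energy above the complex of the two partners at B3LYP-D3(BJ)/def2-SVP in the gas phase. A single-point energy on the same geometry gives a 17.3 kcal/mol barrier in electronic energy above the complex of the two partners at ωB97M-V/def2-TZVP//B3LYP-D3(BJ)/def2-SVP in the gas phase.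

Beyond the summit, the question is how each new bond passes its midpoint. For the carbon-carbon contact, C2-C6 is half changed at 47% of the stretch of the path in which the bonds change. For the oxygen-carbon contact, O5-C4 is half changed at 52% of that stretch. As to whether there is a pause anywhere, along the path the bonds change in one stage.

What remains is the product end, where the new ring is to be inspected: look at the same two distances and their bond orders, and at where the energy now stands relative to the complex. Close to the end of the walk, 97% into the stretch of the path in which the bonds change, the electronic energy at B3LYP-D3(BJ)/def2-SVP in the gas phase stands at 26.1 kcal/mol below the complex of the two partners; C2-C6 is 1.59 Å long (bond order 0.90), O5-C4 is 1.63 Å long (0.82).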